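A forecaster on this step could see the drawn structures, the bonds that change, the level and the medium, and it could see no number of the calculation. The reaction as drawn is `COC(=O)CC[C:7]#[CH:3].C[BH:1]C>>COC(=O)CC[C:7](=[CH2:3])[B:1](C)C`. As drawn, from left to right, this step is a hydroboration of an alkyne by a free monomeric borane, boron and hydrogen adding to one side over four centres. Partner A is `[CH:3]#[C:7]CCC(=O)OC`, which bears C3 and C7, and partner B is `C[BH:1]C`, which bears B1 and H1.

Read from the drawing, C3 is the terminal carbon of the triple bond and carries one hydrogen. C7 is the inner carbon and carries a chain of two methylene groups that runs to the methyl ester. The carbonyl carbon of the ester group lies three bonds from C7. B1 carries two methyl groups and H1. As drawn, C7-B1 forms, C3-H1 forms and B1-H1 breaks. The triple bond between C3 and C7 is drawn as a double bond in the product, with boron on the inner carbon and two hydrogens on the terminal one.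

The forecaster reasoned that the alkyl chain should polarise the triple bond and that C3 should be the site boron prefers. The forecaster expected that sending boron to C7 would therefore raise the barrier. The forecaster judged that the remote ester group would exert a small inductive pull and take no direct part. The forecaster reasoned that a weak boron-hydrogen bond and a well-aligned hydrogen transfer should hold the barrier above the complex down all the same. The forecaster also reasoned that the step should be strongly exothermic. Two strong sigma bonds would form, and only a weak boron-hydrogen bond and a pi bond would be lost. The forecaster concluded that the transition state should come early. The breaking boron-hydrogen bond would be moderately stretched at that point. The new carbon-hydrogen bond would still be long.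

Now to the calculation, and to the energies. Unless something else is named, an energy here is an electronic energy at B3LYP-D3(BJ)/def2-TZVP on geometries from B3LYP-D3(BJ)/def2-SVP in the gas phase, and a barrier is counted from the complex of the two partners. The saddle point of this step has a single imaginary frequency of 296i cm-1, and the path has a single stage. How high is the climb to it? The calculation gives a 9.1 kcal/mol barrier in electronic energy above the complex of the two partners at B3LYP-D3(BJ)/def2-TZVP//B3LYP-D3(BJ)/def2-SVP in the gas phase. The blind forecast of 11.5 kcal/mol for the barrier in electronic energy above the complex of the two partners at B3LYP-D3(BJ)/def2-TZVP//B3LYP-D3(BJ)/def2-SVP in the gas phase came out 2.4 kcal/mol too high. Beyond the saddle point comes the product, and the whole step brings a reaction energy in electronic energy between the minima at the two ends of the path at B3LYP-D3(BJ)/def2-TZVP//B3LYP-D3(BJ)/def2-SVP in the gas phase that comes to -42.7 kcal/mol.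

Now the lengths of the bonds that change, beginning with the one that has to break. That bond shows B1-H1 at 1.21 Å at the reactant end of the path and B1-H1 at 1.25 Å at the transition state. The forecast of 1.38 Å for B1-H1 came out 0.13 Å too long. The carbon-hydrogen bond that forms has C3-H1 at 1.81 Å. The forecast of 1.60 Å for C3-H1 came out 0.21 Å too short. For the boron-carbon bond the optimised structure has C7-B1 at 1.77 Å and C7-B1 at 1.58 Å at the product end of the path.

Lengths are one measure, and bond orders are another. By bond order is meant the Wiberg bond order in the IAO basis, by charge the IAO charge, at B3LYP-D3(BJ)/def2-SVP. The saddle point carries a C7-B1 bond order of 0.54 at the transition state, a C3-H1 bond order of 0.14 and a B1-H1 bond order of 0.75. The triple bond between the two carbons stands at a C7-C3 bond order of 2.27. Between the partners, partner A has given up 0.23 e of charge at the transition state, and partner B has taken up 0.23 e of charge at the transition state.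

How far has each bond come by the saddle point? C7-B1 has covered 50% of the way to its product bond order at the transition state. C3-H1 has covered 14% of the way to its product bond order. B1-H1 has covered 23% of the way to its product bond order. The bond order of C3-H1 at the transition state, 0.14, is smaller than that of C7-B1, 0.54, and along the path C7-B1 changes before C3-H1. The motion across the barrier is shared out as well: of the stretching of the three forming and breaking bonds in the imaginary mode, C3-H1 makes up 82%. Of the stretching of the three forming and breaking bonds in the imaginary mode, C7-B1 makes up 17%. Over all three bonds, the three forming and breaking bonds have made 29% of their change in bond order on average at the transition state. The blind forecast that the transition state would be early holds: the saddle point is early.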